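Consider the reactant end of the path, before any bond has started to change, and the step as drawn: `C[C@@:3](C(F)(F)F)([CH2:5][CH:8]=[CH2:7])[CH:6]=[CH2:9]>>C/[C:3](C(F)(F)F)=[CH:6]\[CH2:9][CH2:7][CH:8]=[CH2:5]`. The step drawn here, read from left to right, is a Cope rearrangement.

The reactant is an open-chain molecule with two carbon-carbon double bonds, C7-C8 and C6-C9, and a quaternary carbon, C3, that stands between them. C3 is a stereocentre, drawn as a single configuration, and it bears four different carbon groups. These are a methyl group, a trifluoromethyl group, a vinyl group joined through C6 and ending in the methylene end C9, and an allyl group joined through its methylene carbon C5. That C5 is bonded to C8, and the double bond of C8 runs to the methylene end C7. Read along the chain, the six reacting atoms run C7, C8, C5, C3, C6, C9. At this end of the path, C7 and C9 are the two termini of that chain and share no bond.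

The methyl and trifluoromethyl groups both stand on C3, and C3 is itself a reacting atom. The other five reacting atoms carry only hydrogen beside their chain neighbours: two hydrogens on each of C5, C7 and C9, and one on each of C6 and C8.

The drawn structures define the changes. C7-C9 forms, a new bond between the two methylene ends. C5-C3 breaks. C8-C5 rises to a double bond, and C3-C6 rises to a double bond. C7-C8 drops to a single bond, and C6-C9 drops to a single bond. At the saddle point, the reacting atoms form a ring of six atoms, with the shape of a chair.

The product is again an open chain with two carbon-carbon double bonds. One is the terminal C8-C5, with C5 as its methylene end. The other is C3-C6, where C3 bears the methyl and trifluoromethyl groups and C6 bears one hydrogen and C9. C3 is no longer a stereocentre. As drawn, the methyl group stands cis to C9 across C3-C6. C9 and C7 are now two adjacent methylene groups in the chain.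

How far a bond has come means the share that it has made of its change in Wiberg bond order between the path's two ends; energies are electronic, at B3LYP-D3(BJ)/def2-SVP, in the gas phase, counted from the minimum at the reactant end of the path. This step's barrier is 30.3 kcal/mol and its reaction energy -2.7 kcal/mol. The saddle point in numbers: C7-C9 2.13 Å (bond order 0.44) and C5-C3 2.13 Å (bond order 0.43). The 509 steps of its class, computed alike, have a median of 49% for how far the two forming and breaking bonds have come at the saddle point, and eight of ten lie between 47% and 53%; here it is 49% on the mean: this step lies inside that span. Of these steps the half with a reaction energy of -2.0 kcal/mol or under has its saddle points at a median of 48%, the other half at 50%: in this class the bonds have come less far at the saddle points of the steps with the lower reaction energies; this step is of the half with the lower reaction energies. Beside two other classes computed alike, from the most downhill on, each with its median reaction energy and the median of how far the bonds have come at its saddle points: 67 steps of the kind a diimide reduction of an alkyne: -89.5 kcal/mol, 15%; 251 steps of the kind a [2+2] cycloaddition of two ketenes to a 4-alkylidene beta-lactone (the diketene type): -30.8 kcal/mol, 33%; this step's own class, 509 steps: -2.0 kcal/mol, 49%. Within 4 points of the median of this step's class: there lie eight of ten or more of its steps, and so much a next step of the class has to allow for; less far the lower that next step's reaction energy. This step's barrier is better taken from ωB97M-V/def2-TZVP, which on the same geometries gives 37.3 kcal/mol.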